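I start with what is drawn. One partner is `CC[C:3]#[N+:6][O-:9]`. An ethyl group sits on C3. C3 is triply bonded to N6, which bears a positive formal charge. N6 is bonded to O9, which bears a negative formal charge. The other partner is `C[C:2]1=[CH:1]CCC1=O`, a ring of five carbons. C2 bears a methyl group and sits next to the carbonyl carbon. C1 bears one hydrogen and sits next to a methylene group.

Now the product, `CC[C:3]1=[N:6][O:9][C@@:2]2(C)C(=O)CC[C@@H:1]12`. C3-C1 is a new bond. O9-C2 is a new bond. That makes two bonds formed and none broken. C3-N6 drops to a double bond. C1-C2 drops to a single bond. The methyl group on C2 now stands at a ring fusion, and the hydrogen on C1 stands at the other fusion atom.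

At the saddle point the reacting atoms C3, N6, O9, C2 and C1 form a ring of five atoms. I commit to that picture and move on to energies.

I need a convention here: energies are given in electronic energy at B3LYP-D3(BJ)/def2-SVP in the gas phase, unless something else is named, and a barrier is counted from the separated molecules.

How high is the barrier at the level that gave the geometries? The optimised structures yield a barrier of 8.7 kcal/mol in electronic energy above the separated molecules at B3LYP-D3(BJ)/def2-SVP in the gas phase. Across the step I get a -36.5 kcal/mol reaction energy in electronic energy between the separate, relaxed molecules of the two sides at B3LYP-D3(BJ)/def2-SVP in the gas phase.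

What does each other level say on these same structures? I begin by taking the dispersion term away. That leaves a barrier of 16.9 kcal/mol in electronic energy above the separated molecules at B3LYP/def2-SVP//B3LYP-D3(BJ)/def2-SVP in the gas phase. Put as a shift, at B3LYP-D3(BJ)/def2-SVP, in electronic energy, the D3(BJ) dispersion term lowers the barrier, counted from the separated molecules, by 8.2 kcal/mol.

Next level in line. The single points give a barrier of 17.3 kcal/mol in electronic energy above the separated molecules at M06-2X/def2-TZVP//B3LYP-D3(BJ)/def2-SVP in the gas phase. Set against B3LYP-D3(BJ)/def2-SVP, M06-2X/def2-TZVP//B3LYP-D3(BJ)/def2-SVP raises the barrier, counted from the separated molecules, by 8.6 kcal/mol, both in electronic energy in the gas phase. The reaction energy comes with it, a -38.1 kcal/mol reaction energy in electronic energy between the separate, relaxed molecules of the two sides at M06-2X/def2-TZVP//B3LYP-D3(BJ)/def2-SVP in the gas phase.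

One level is left. I find a barrier of 14.4 kcal/mol in electronic energy above the separated molecules at ωB97X-D/6-311+G(d,p)//B3LYP-D3(BJ)/def2-SVP in the gas phase. The step as a whole has a -39.9 kcal/mol reaction energy in electronic energy between the separate, relaxed molecules of the two sides at ωB97X-D/6-311+G(d,p)//B3LYP-D3(BJ)/def2-SVP in the gas phase. Set against B3LYP-D3(BJ)/def2-SVP, ωB97X-D/6-311+G(d,p)//B3LYP-D3(BJ)/def2-SVP raises the barrier, counted from the separated molecules, by 5.7 kcal/mol, both in electronic energy in the gas phase.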